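`O=[C:3]1[O:4][C@@H:2]2[CH:9]=[CH:5][C@@:10]1(Cl)[C:8](c1ccccn1)=[CH:7]2>>O=[C:3]=[O:4].Cl[c:10]1[cH:5][cH:9][cH:2][cH:7][c:8]1-c1ccccn1`

`O=[C:3]1[O:4][C@H:2]2[CH:9]=[CH:5][C@:10]1(F)[C:8](c1ccccn1)=[CH:7]2>>O=[C:3]=[O:4].F[c:10]1[cH:5][cH:9][cH:2][cH:7][c:8]1-c1ccccn1`

Taken from left to right as drawn, each of the two reactions is a retro-Diels-Alder loss of carbon dioxide from the bicyclic adduct of a 2-pyrone and an alkyne.

Both the chloro member and the fluoro member start from the same bicyclic skeleton: a six-membered carbon ring of C2, C9, C5, C10, C8 and C7, a bridge of the ring oxygen O4 and the carbonyl carbon C3 spanning C2 and C10, and a pyridine ring on C8. The left-hand side of each reaction holds this one molecule. The right-hand side holds two: carbon dioxide and a benzene ring that carries the pyridine ring. Two bonds are gone on the right: C10-C3 breaks and C2-O4 breaks. The bridge atoms C3 and O4, with the carbonyl oxygen, make up the carbon dioxide, and O4-C3 rises to a double bond. No pair of atoms has a bond on the right that it lacked on the left. The six ring carbons make up the benzene ring: C10-C5, C10-C8, C9-C2 and C2-C7 gain double-bond character, and C5-C9 and C8-C7, drawn double on the left, are now bonds of that benzene ring.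

The one group changed is the halogen: chlorine in the chloro member, fluorine in the fluoro member. On the left-hand side it sits on C10, an atom whose bond to C3 breaks, and C2, the other carbon that loses a bond, lies opposite C10 in the six-membered ring. On the right-hand side it stands on C10 of the benzene ring, next to C8, the carbon with the pyridine ring.

Right-hand side less left-hand side, taken between the separate, relaxed molecules of the two sides: that is either member's reaction energy; the four numbers rest on the structures optimised at B3LYP-D3(BJ)/def2-SVP; neither the kind of energy nor the medium changes: each number is an electronic reaction energy in the gas phase; two reaction energies within 1.0 kcal/mol of each other are too close to call; otherwise the more negative one is named as the lower.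

For the reaction energy at B3LYP-D3(BJ)/def2-SVP the calculation returns -52.0 kcal/mol for the chloro member and -51.3 kcal/mol for the fluoro member, 0.7 kcal/mol from each other: no lower member is named.

The chloro member has a reaction energy of -57.5 kcal/mol at B3LYP-D3(BJ)/def2-TZVP, the fluoro member one of -56.2 kcal/mol; the chloro member's reaction energy is the lower of the two, by 1.3 kcal/mol.

Subtracting the chloro member's reaction energy from the fluoro member's gives the energy of a formal exchange: the fluoro member's reaction forwards, the chloro member's backwards.

On going from B3LYP-D3(BJ)/def2-SVP to B3LYP-D3(BJ)/def2-TZVP the reaction energy of the chloro member shifts by -5.5 kcal/mol, the one of the fluoro member by -4.9 kcal/mol; with its sign, the difference is +0.7 kcal/mol before and +1.3 kcal/mol after the change, 0.6 kcal/mol apart.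

The count for this class covers 329 pairs built from 247 reactions: 0.3 kcal/mol is the median size of a difference's change, 5.4 kcal/mol that of a reaction energy's shift; in eight pairs out of ten the change is 0.5 kcal/mol or less; of 250 pairs with a lower member at B3LYP-D3(BJ)/def2-SVP, that member is still the lower at B3LYP-D3(BJ)/def2-TZVP in 231, the other one in none, and the call is too close in 19; this pair is one of the pairs counted for the class.

In the case of one more pair from this class, no correction is applied: the difference at B3LYP-D3(BJ)/def2-SVP is taken over at B3LYP-D3(BJ)/def2-TZVP, and eight times out of ten that misses by 0.5 kcal/mol or less; the lower member stays the lower in 231 of 250 pairs that can be ranked; single reaction energies are shifted at least twice as much, 5.4 kcal/mol against 0.3 kcal/mol in the median; whether either level is right in itself, these counts do not say.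

In this pair the difference changes by 0.6 kcal/mol, outside the rule's 0.5 kcal/mol; at B3LYP-D3(BJ)/def2-SVP no lower member can be named, while at B3LYP-D3(BJ)/def2-TZVP the chloro member lies lower.

How often such an estimate holds was counted on some computed cases of the class; for further cases it may hold less often.

B3LYP-D3(BJ)/def2-TZVP puts the reaction energies too low: on the same geometries ωB97M-V/def2-TZVP gives -48.0 kcal/mol for the chloro member and -47.1 kcal/mol for the fluoro member.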